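In `C[C@H:7]1[CH:1]=[CH:9][CH2:3][O:2][S@@:8]1=O>>C/[CH:7]=[CH:1]\[CH:9]=[CH2:3].O=[S:8]=[O:2]` the bonds to break are C7-S8 and C3-O2; what gets made is extra bond order between atoms already joined. As drawn, from left to right, this step is a retro-hetero-Diels-Alder loss of sulfur dioxide from a sultine to a diene. The reactant is a six-membered ring running C7, C1, C9, C3, O2, S8. C7 carries a methyl group and one hydrogen and is a stereocentre. C1 and C9 are the ring's alkene carbons, with one hydrogen each, and C3 is a methylene. S8 is also a stereocentre, joined to C7 and O2 and bearing an exocyclic oxygen through a double bond. C7-C1 rises to a double bond, with the methyl group and C9 cis across it. C9-C3 rises to a double bond with a terminal methylene at C3, and C1-C9 drops to a single bond. O2-S8 rises to a double bond, giving sulfur dioxide with two double bonds at S8. Counted from the reactant at its lowest located minimum: electronic energies, gas phase, geometries from B3LYP-D3(BJ)/def2-SVP throughout. The path computed for this step runs through the endo saddle point. 25.0 kcal/mol at B3LYP-D3(BJ)/def2-SVP, 20.4 kcal/mol at B3LYP-D3(BJ)/def2-TZVP: this step's barrier moves by -4.6 kcal/mol between the two. Of its class 324 steps are computed alike: for them that move has a median of -4.6 kcal/mol, and eight of ten lie between -5.3 kcal/mol and -3.3 kcal/mol: this step lies inside that span. The barrier at B3LYP-D3(BJ)/def2-TZVP of a next step computed alike is estimated by its barrier at B3LYP-D3(BJ)/def2-SVP with the class's median added, give or take 1.3 kcal/mol: it held in eight of ten or more of these steps. Left as it stands, this step's 25.0 kcal/mol at B3LYP-D3(BJ)/def2-SVP lies 4.6 kcal/mol from its barrier at B3LYP-D3(BJ)/def2-TZVP; the class's median added gives a sum of 20.4 kcal/mol, 0.0 kcal/mol away: within the allowance. This step is itself among the 324 steps counted.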